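`F[CH2:9]/[CH:10]=[CH:6]\[CH:1]=[CH:8]/[CH:4]=[CH2:11]>>F/[CH:9]=[CH:10]/[CH:6]=[CH:1]\[CH:8]=[CH:4]/[CH3:11]`

`Fc1ccc([CH2:9]/[CH:10]=[CH:6]\[CH:1]=[CH:8]/[CH:4]=[CH2:11])cc1>>Fc1ccc(/[CH:9]=[CH:10]/[CH:6]=[CH:1]\[CH:8]=[CH:4]/[CH3:11])cc1`

As drawn, from left to right, either reaction is a [1,7]-sigmatropic hydrogen shift.

The two structures differ in one group, the substituent on C9: a fluorine atom in the fluoro member, and in the 4-fluorophenyl member a benzene ring that is bonded to C9 and carries fluorine on the ring carbon opposite that bond. All other atoms are common to both reactants. Each reactant is a conjugated triene on an open chain of seven carbon atoms, in the sequence C9, C10, C6, C1, C8, C4, C11. C9 is the one saturated carbon of the chain and carries H9 and a second hydrogen besides the group, and C11 is a terminal methylene carbon. In both members H9-C9 breaks and H9-C11 forms, so H9 passes from one terminus of the chain to the other. C10-C6, C1-C8 and C4-C11 drop to single bonds, and C9-C10, C6-C1 and C8-C4 rise to double bonds. The group is attached directly to C9, an atom that loses its bond to H9. Each product is again a conjugated triene: C11 is now a methyl carbon, and C9 is a doubly bonded carbon that bears the group.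

At 1.0 kcal/mol or less a gap counts as too close to call; the two barriers have one kind of zero: the reactant at its lowest located minimum; each structure is optimised at B3LYP-D3(BJ)/def2-SVP, and the harmonic frequencies are computed on it at the same level; the level B3LYP-D3(BJ)/def2-SVP and the gas phase hold for every barrier here; for the free energies every molecule counts as an ideal gas at 1 atm and 298.15 K.

In electronic energy the calculation gives 20.3 kcal/mol for the fluoro member and 18.2 kcal/mol for the 4-fluorophenyl member; the gap is 2.1 kcal/mol, and the lower barrier is the 4-fluorophenyl member's.

In free energy one finds a barrier of 19.8 kcal/mol for the fluoro member and of 18.0 kcal/mol for the 4-fluorophenyl member; the gap is 1.8 kcal/mol, and the lower barrier is the 4-fluorophenyl member's.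

The fluoro member's barrier moves by -0.5 kcal/mol from electronic energy to free energy, the 4-fluorophenyl member's by -0.2 kcal/mol: the gap (the 4-fluorophenyl member's barrier less the fluoro member's) goes from -2.1 kcal/mol to -1.8 kcal/mol and so moves by 0.3 kcal/mol.

Among 164 counted pairs that 66 reactions of the class form, a barrier's move has a median size of 0.7 kcal/mol, a gap's move one of 0.3 kcal/mol, and eight of ten gaps move by no more than 0.7 kcal/mol; 102 of the pairs have a gap that is called in electronic energy: in free energy the order is kept in 79 of these, turned round in none and too close to call in 23; this pair is one of those counted.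

Where a further pair of the class comes in, the gap in electronic energy carries over to free energy as it is, within 0.7 kcal/mol in eight cases of ten; the barriers themselves move at least twice as far: 0.7 kcal/mol in the median against 0.3 kcal/mol; these numbers are on the change of the kind of energy alone, not on how true the harmonic treatment is.

The gap of this pair moves by 0.3 kcal/mol, which lies within the 0.7 kcal/mol of eight in ten; and the order stands: the lower barrier is the 4-fluorophenyl member's in electronic energy and in free energy.

How often such an estimate holds was counted on some computed cases of the class; for further cases it may hold less often.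

With the geometries unchanged, a better level, ωB97M-V/def2-TZVP, gives electronic barriers of 26.5 kcal/mol for the fluoro member and 25.2 kcal/mol for the 4-fluorophenyl member.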